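`C/[N+:9]([O-:8])=[CH:7]/C1CC1.C[C:4](CC#N)=[CH2:3]`

Two bonds have to be made in this step, C7-C3 and O8-C4, and the reaction as drawn is `C/[N+:9]([O-:8])=[CH:7]/C1CC1.C[C:4](CC#N)=[CH2:3]>>C[N:9]1[O:8][C@:4](C)(CC#N)[CH2:3][C@H:7]1C1CC1`. As drawn, from left to right, this step is a 1,3-dipolar cycloaddition of a nitrone to an alkene. C7-N9 drops to a single bond, and C3-C4 drops to a single bond. In the nitrone `C/[N+:9]([O-:8])=[CH:7]/C1CC1`, N9 bears the formal positive charge and a methyl group, O8 bears the formal negative charge, and C7 bears one hydrogen and a cyclopropyl group. In the alkene `C[C:4](CC#N)=[CH2:3]`, C3 is the methylene end, and C4 bears a methyl group and a methylene group that carries the cyano group. As drawn, C7 joins the methylene end C3, and O8 joins the substituted carbon C4. The product `C[N:9]1[O:8][C@:4](C)(CC#N)[CH2:3][C@H:7]1C1CC1` holds a five-membered ring. That ring runs from N9 to O8, on to C4 and C3, then to C7 and back to N9. The methyl group stays on N9, the cyclopropyl group on C7, and C4 keeps its methyl group and the cyano-bearing chain. C4 and C7 carry the drawn stereochemistry of the product. The transition state in the calculation has the exo shape, with the methyl group on C4 as reference group.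

For the energies that come now, unless something else is named, an energy here is an electronic energy at B3LYP-D3(BJ)/def2-SVP in the gas phase and a barrier is counted from the complex of the two partners. For the bonds, by bond order is meant the Wiberg bond order in the IAO basis, by charge the IAO charge. Where along the path does the transition state lie? The transition state comes at 49% of the stretch of the path in which the bonds change. The four atoms to watch there are C7 and C3, the pair of the one new bond, and O8 and C4, the pair of the other: at 49% of the stretch of the path in which the bonds change, the electronic energy at B3LYP-D3(BJ)/def2-SVP in the gas phase is 18.5 kcal/mol above the complex of the two partners, with C7-C3 at 2.13 Å (bond order 0.43), O8-C4 at 2.12 Å (0.33). How high is the barrier to reach that point? The calculation gives an 18.5 kcal/mol barrier in electronic energy above the complex of the two partners at B3LYP-D3(BJ)/def2-SVP in the gas phase, and next to it stands a 21.7 kcal/mol barrier in electronic energy above the complex of the two partners at ωB97M-V/def2-TZVP//B3LYP-D3(BJ)/def2-SVP in the gas phase. How far have the two forming bonds come at the transition state? Early or late is judged here by the bond orders: on average the two forming bonds have come 40% of their way at the transition state (early under 40%, late over 60%), which makes it central; the place on the way, in per cent of the stretch, is a second measure. The path has a single stage. Beyond the transition state, C7-C3 and O8-C4 are the bonds to read once more. At 97% of the stretch of the path in which the bonds change, the electronic energy at B3LYP-D3(BJ)/def2-SVP in the gas phase is 9.5 kcal/mol below the complex of the two partners, with C7-C3 at 1.59 Å (bond order 0.94), O8-C4 at 1.59 Å (0.83). From the point at 97% of that stretch the energy has 7.1 kcal/mol yet to fall to the minimum at the product end of the path. The step has a reaction energy that comes to -16.6 kcal/mol in electronic energy between the minima at the two ends of the path at B3LYP-D3(BJ)/def2-SVP in the gas phase.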